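Let us put the step on the board: `CC(C)[C:2]1=[CH:4][C@H:9](C)[O:8][C:1](=O)[CH2:3]1>>CC(C)[C:2](/[CH:4]=[CH:9]/C)=[CH2:3].O=[C:1]=[O:8]`. We read the left side to begin with. The ring is six-membered as drawn, C2 carries the isopropyl group, and C4 next to it bears one hydrogen. C9 carries the methyl group and is bonded to the ring oxygen O8. C1 is the carbonyl carbon, joined to O8 and to the methylene carbon C3, and C3 closes the ring onto C2.

As drawn, from left to right, this step is a retro-hetero-Diels-Alder loss of carbon dioxide from a 3,6-dihydro-2-pyranone to a diene.

Two bonds break, C3-C1 and C9-O8. C3-C2 rises to a double bond, and so does C4-C9, while C2-C4 drops to a single bond. O8-C1 rises to a double bond as well, and both of these atoms end up in the carbon dioxide on the right.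

The saddle point and the minima on both sides are optimised at B3LYP-D3(BJ)/def2-SVP in gas phase, and every other level here is a single point on those geometries. What stays open? How high is the barrier at each level, how far apart do the numbers lie, and what does the reaction energy come to?

Barriers are counted from the reactant at its lowest located minimum; unless something else is named they are given in electronic energy, in the gas phase, at B3LYP-D3(BJ)/def2-SVP. For the optimised saddle point the calculation gives a barrier of 33.1 kcal/mol in electronic energy above the reactant at its lowest located minimum at B3LYP-D3(BJ)/def2-SVP in the gas phase. We take the remaining levels in turn. The first of them gives a barrier of 30.4 kcal/mol in electronic energy above the reactant at its lowest located minimum at B3LYP-D3(BJ)/def2-TZVP//B3LYP-D3(BJ)/def2-SVP in the gas phase. The second yields a barrier of 42.1 kcal/mol in electronic energy above the reactant at its lowest located minimum at M06-2X/6-31G(d)//B3LYP-D3(BJ)/def2-SVP in the gas phase. The third returns a barrier of 36.5 kcal/mol in electronic energy above the reactant at its lowest located minimum at ωB97X-D/6-311+G(d,p)//B3LYP-D3(BJ)/def2-SVP in the gas phase.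

Now we leave the saddle point for the two ends of the step, in the same order. On the board that starts with a reaction energy in electronic energy between the separate, relaxed molecules of the two sides at B3LYP-D3(BJ)/def2-SVP in the gas phase that comes to 4.7 kcal/mol. Beside it we write a reaction energy in electronic energy between the separate, relaxed molecules of the two sides at B3LYP-D3(BJ)/def2-TZVP//B3LYP-D3(BJ)/def2-SVP in the gas phase that comes to -1.5 kcal/mol. The second single point yields a reaction energy in electronic energy between the separate, relaxed molecules of the two sides at M06-2X/6-31G(d)//B3LYP-D3(BJ)/def2-SVP in the gas phase that comes to 10.0 kcal/mol. The third returns a reaction energy in electronic energy between the separate, relaxed molecules of the two sides at ωB97X-D/6-311+G(d,p)//B3LYP-D3(BJ)/def2-SVP in the gas phase that comes to 3.6 kcal/mol.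

Back to the barrier, where we set each single point against the geometry's own level. For the first single point, going from B3LYP-D3(BJ)/def2-SVP to B3LYP-D3(BJ)/def2-TZVP//B3LYP-D3(BJ)/def2-SVP, in electronic energy in the gas phase, lowers the barrier, counted from the reactant at its lowest located minimum, by 2.7 kcal/mol. For the second, going from B3LYP-D3(BJ)/def2-SVP to M06-2X/6-31G(d)//B3LYP-D3(BJ)/def2-SVP, in electronic energy in the gas phase, raises the barrier, counted from the reactant at its lowest located minimum, by 9.0 kcal/mol. And for the third, going from B3LYP-D3(BJ)/def2-SVP to ωB97X-D/6-311+G(d,p)//B3LYP-D3(BJ)/def2-SVP, in electronic energy in the gas phase, raises the barrier, counted from the reactant at its lowest located minimum, by 3.4 kcal/mol.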